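Bonds to keep track of in `O=[S:9]1(=O)[CH2:8][C:2](c2cccc(Cl)c2)=[C:7](C(F)(F)F)[CH2:6]1>>O=[S:9]=O.FC(F)(F)[C:7]([C:2](c1cccc(Cl)c1)=[CH2:8])=[CH2:6]`: C8-S9 and C6-S9 break, C8-C2 and C7-C6 each rise to a double bond, and C2-C7 drops to a single bond.

The step drawn here, read from left to right, is a cheletropic loss of sulfur dioxide from a 3-sulfolene to a diene.

The reactant, `O=[S:9]1(=O)[CH2:8][C:2](c2cccc(Cl)c2)=[C:7](C(F)(F)F)[CH2:6]1`, is a five-membered ring of S9, C8, C2, C7 and C6: one sulfur and four carbons. S9 is a sulfone sulfur. It carries two oxo oxygens, and its two remaining bonds go to the ring carbons C8 and C6. Both of those carbons are methylene groups with two hydrogens each. The ring double bond lies between C2 and C7, the two ring atoms with no bond to S9. C2 bears a chlorophenyl group, with the chlorine meta to the point of attachment, and C7 bears the trifluoromethyl group. The two sides of the ring therefore differ as drawn: C8 is bonded to the aryl-bearing C2, and C6 to the trifluoromethyl-bearing C7, so C8-S9 and C6-S9 are two different bonds with different neighbours. The chlorophenyl and trifluoromethyl groups stay on C2 and C7, and the hydrogens stay on C8 and C6. No bond forms between atoms that were unbonded in the reactant.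

The products are sulfur dioxide, `O=[S:9]=O`, and the open-chain diene `[CH2:8]=[C:2]([C:7](=[CH2:6])C(F)(F)F)c1cccc(Cl)c1`. New in the diene are the double bonds C8-C2 and C7-C6, linked through the single bond C2-C7. C8 and C6 are now terminal methylene carbons, and S9 bears its two oxygens alone.

Both barriers count from the reactant at its lowest located minimum, at B3LYP-D3(BJ)/def2-SVP in the gas phase, with geometries and harmonic frequencies of that level; in this class one molecule passes through the saddle point.

Vibrations keep half a quantum each even at absolute zero: the zero-point energy; its change on the way to the saddle point goes into the barrier.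

A correction of -2.0 kcal/mol leads from 20.0 kcal/mol in electronic energy to 18.0 kcal/mol with zero-point energy.

Over 488 counted reactions of the class: a median of -2.0 kcal/mol, -2.2 kcal/mol to -1.7 kcal/mol for four in five.

Among these reactions a correction of -2.0 kcal/mol brought the electronic barrier to the one with zero-point energy, within a margin of 0.3 kcal/mol, in at least four cases in five.

Here: 18.0 kcal/mol with the median correction, 18.0 kcal/mol by the calculation: 0.0 kcal/mol apart, inside the margin. B3LYP-D3(BJ)/def2-SVP puts this step's electronic barrier too low: on the same geometries ωB97M-V/def2-TZVP gives 34.2 kcal/mol.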